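`Cl/[CH:3]=[CH:6]\[CH:9]=[CH2:7].N#C[C:1]#[CH:8]>>N#C[C:1]1=[CH:8][CH2:7][CH:9]=[CH:6][C@@H:3]1Cl`

`CO/[CH:3]=[CH:6]\[CH:9]=[CH2:7].N#C[C:1]#[CH:8]>>CO[C@@H:3]1[CH:6]=[CH:9][CH2:7][CH:8]=[C:1]1C#N`

The two reactions drawn here belong to one class: read from left to right, each is a Diels-Alder reaction with an alkyne as the dienophile.

The single change between the two structures is the group on C3: a chlorine atom in the chloro member, and a methoxy group, bound through its oxygen, in the methoxy member. Each member pairs an open-chain diene, with the carbon sequence C3, C6, C9, C7 and a methylene end at C7, with an alkyne whose carbons are C1 and C8; C1 carries a cyano group and C8 a hydrogen. Two bonds form, C7-C8 and C3-C1, and they join the ends of the diene to the two alkyne carbons. No bond breaks outright. In the same step C7-C9 drops to a single bond, C6-C3 drops to a single bond, C9-C6 rises to a double bond, and the triple bond C8-C1 becomes a double bond. The changed group sits directly on a reacting atom: C3 is a diene end and takes up the new bond to C1, the alkyne carbon bearing the cyano group. Each product is a six-membered carbon ring with double bonds at C8-C1 and C9-C6 and a methylene at C7. In it C3 is a saturated ring carbon holding a hydrogen and the chlorine atom or the methoxy group, next to C1 and its cyano group.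

The numbers compared are electronic energies at B3LYP-D3(BJ)/def2-SVP; for either member a barrier is the height above the separated molecules; which barrier is the lower is said only for gaps over 1.0 kcal/mol; one set of geometries, from the gas phase, serves both media. The chloro member comes to a barrier of 18.7 kcal/mol in the gas phase, the methoxy member to one of 11.8 kcal/mol, a gap of 6.9 kcal/mol with the methoxy member as the lower. In a conductor-like polarizable continuum model of acetonitrile the calculation gives 18.2 kcal/mol for the chloro member and 11.9 kcal/mol for the methoxy member, a gap of 6.3 kcal/mol with the methoxy member as the lower. With the change of medium the chloro member's barrier moves by -0.5 kcal/mol and the methoxy member's by +0.1 kcal/mol; taken as the methoxy member's barrier less the chloro member's, the gap is -6.9 kcal/mol in the gas phase and -6.3 kcal/mol in the conductor-like model of acetonitrile, a move of 0.6 kcal/mol. With 89 pairs of 121 reactions of this class counted, 0.9 kcal/mol is the median size of a barrier's move and 0.4 kcal/mol that of a gap's; eight of ten gaps move by 0.9 kcal/mol or less; the order that is called in the gas phase, in 55 pairs, stands in the conductor-like model of acetonitrile in 51, is turned round in none and is too close to call in 4; this pair is one of those counted. For a further pair of this class, the gap in the conductor-like model of acetonitrile is usually found within 0.9 kcal/mol of the gap in the gas phase; against a gap's 0.4 kcal/mol, a barrier's own median move is 0.9 kcal/mol: twice as much or more; none of these numbers says how accurate the continuum model is. Here the gap moves by 0.6 kcal/mol, which is within the allowance of 0.9 kcal/mol; and the order stands: the lower barrier is the methoxy member's in the gas phase and in the conductor-like model of acetonitrile.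

How often such an estimate holds was counted on some computed cases of the class; for further cases it may hold less often.

B3LYP-D3(BJ)/def2-SVP puts the gas-phase barriers too low: on the same geometries ωB97M-V/def2-TZVP gives 26.0 kcal/mol for the chloro member and 19.5 kcal/mol for the methoxy member.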